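The ring in which the bonds change has six atoms, and the drawn reaction `C/[CH:5]=[CH:9]/[CH:2]=[CH:4]/Cl.COC(=O)OC[CH:6]=[O:8]>>COC(=O)OC[C@H:6]1[C@@H:4](Cl)[CH:2]=[CH:9][C@@H:5](C)[O:8]1` names them. C4, C2, C9 and C5 belong to the diene `C/[CH:5]=[CH:9]/[CH:2]=[CH:4]/Cl`, where C4 carries the chlorine and C5 the methyl group. C6 and O8 are the carbonyl pair of `COC(=O)OC[CH:6]=[O:8]`. Two bonds form, C4-C6 and C5-O8. C2-C9 rises to a double bond. C4-C2, C9-C5 and C6-O8 each drop to a single bond. The transition state is endo.

The step drawn here, read from left to right, is a hetero-Diels-Alder reaction of a diene with a heterodienophile.

Before I plan anything around this step, I want one number from it. How high is the barrier? Counted from where, and in which kind of energy? Which figure do I write in my notebook?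

Unless something else is named, barriers are counted from the separated molecules and given in electronic energy, in the gas phase, at ωB97M-V/def2-TZVP//B3LYP-D3(BJ)/def2-SVP. On that footing the step has a barrier that comes to 19.8 kcal/mol above the separated molecules, in electronic energy at ωB97M-V/def2-TZVP//B3LYP-D3(BJ)/def2-SVP in the gas phase. Now I walk through the other kinds of energy, one at a time. The next entry is a barrier that comes to 21.9 kcal/mol above the separated molecules, in electronic energy with zero-point energy at ωB97M-V/def2-TZVP//B3LYP-D3(BJ)/def2-SVP in the gas phase. After that comes a barrier that comes to 21.0 kcal/mol above the separated molecules, in enthalpy at ωB97M-V/def2-TZVP//B3LYP-D3(BJ)/def2-SVP in the gas phase. The calculation then has a barrier that comes to 36.0 kcal/mol above the separated molecules, in free energy (harmonic, 1 atm) at ωB97M-V/def2-TZVP//B3LYP-D3(BJ)/def2-SVP in the gas phase. Beside it stands a barrier that comes to 36.6 kcal/mol above the separated molecules, in free energy (low modes after Grimme, 1 atm) at ωB97M-V/def2-TZVP//B3LYP-D3(BJ)/def2-SVP in the gas phase.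

The standard state is the fixed concentration at which each dissolved species is counted when its free energy is quoted. Changing that convention brings a barrier that comes to 34.1 kcal/mol above the separated molecules, in free energy (harmonic, 1 M) at ωB97M-V/def2-TZVP//B3LYP-D3(BJ)/def2-SVP in the gas phase. The matching entry for the low modes is a barrier that comes to 34.7 kcal/mol above the separated molecules, in free energy (low modes after Grimme, 1 M) at ωB97M-V/def2-TZVP//B3LYP-D3(BJ)/def2-SVP in the gas phase.

Now the starting point. Counted from the complex of the two partners the barrier in electronic energy at B3LYP-D3(BJ)/def2-SVP in the gas phase is 6.7 kcal/mol higher than counted from the separated molecules. Keep basis-set superposition in mind: with a double-zeta basis, partners that sit close use each other's basis functions, so the complex and the saddle point both come out a few kcal/mol too low relative to the separated molecules. The step has a barrier that comes to 24.1 kcal/mol above the complex of the two partners, in electronic energy at ωB97M-V/def2-TZVP//B3LYP-D3(BJ)/def2-SVP in the gas phase. The same zero carries a barrier that comes to 28.8 kcal/mol above the complex of the two partners, in free energy (harmonic, 1 M) at ωB97M-V/def2-TZVP//B3LYP-D3(BJ)/def2-SVP in the gas phase.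

Where does all this lead? The path ends at the six-membered ring `COC(=O)OC[C@@H]1O[C@H](C)C=C[C@@H]1Cl`. The step has a reaction energy that comes to -16.9 kcal/mol between the minima at the two ends of the path, in electronic energy at B3LYP-D3(BJ)/def2-SVP in the gas phase. It also has a reaction energy that comes to -18.9 kcal/mol between the minima at the two ends of the path, in electronic energy at ωB97M-V/def2-TZVP//B3LYP-D3(BJ)/def2-SVP in the gas phase.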